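The groups at the reacting atoms can be read off the reaction as drawn: `C=C/[CH:8]=[N+:5](\C)[CH2-:1].C[Se][CH:3]=[CH2:7]>>C=C[C@@H:8]1[N:5](C)[CH2:1][C@@H:3]([Se]C)[CH2:7]1`. The step drawn here, read from left to right, is a 1,3-dipolar cycloaddition of an azomethine ylide to an alkene. The azomethine ylide `C=C/[CH:8]=[N+:5](/[CH2-:1])C` has C8, N5 and C1 as its three-atom core. N5 carries a methyl group and the formal positive charge, and C1 is a methylene end with the formal negative charge. C8 carries one hydrogen and a vinyl group, and its double bond goes to N5. The alkene `[CH2:7]=[CH:3][Se]C` is methyl vinyl selenide: C3 carries a methylseleno group and one hydrogen, and C7 is the methylene end. The product `C=C[C@H:8]1[CH2:7][C@H:3]([Se]C)[CH2:1][N:5]1C` is a neutral, saturated ring of five atoms, four carbons and one nitrogen. On the product side two bonds are new: C8-C7 joins the vinyl-bearing carbon to the methylene end of the alkene, and C1-C3 joins the methylene end of the ylide to the selenium-bearing carbon. C8-N5 drops to a single bond, and C7-C3 drops to a single bond. N5 is now an amine nitrogen bonded to C1, C8 and its methyl group, with no formal charge. C8 and C3 are stereocentres, each with one hydrogen, and the drawing fixes the configuration at both. Each reaction energy is taken between the separate, relaxed molecules of the two sides; one set of geometries, optimised at B3LYP-D3(BJ)/def2-SVP, serves both levels; the energies are electronic, in the gas phase. This step's reaction energy reads -60.0 kcal/mol at B3LYP-D3(BJ)/def2-SVP and -54.1 kcal/mol at B3LYP-D3(BJ)/def2-TZVP: the reaction energy shifts by +5.9 kcal/mol. Among the 449 steps counted for this class, the shift has its median at +6.7 kcal/mol; +5.9 kcal/mol to +8.0 kcal/mol holds eight of ten; this step is among those counted and lies at the lower end of that span. On a further step of the class, add 6.7 kcal/mol to its reaction energy at B3LYP-D3(BJ)/def2-SVP to estimate the one at B3LYP-D3(BJ)/def2-TZVP, allowing 1.3 kcal/mol, that span's farthest reach from its median; the margin tells how well the one level can stand in for the other in this class, not how accurate either is. Worked on this step, -60.0 kcal/mol plus 6.7 kcal/mol makes -53.3 kcal/mol, against -54.1 kcal/mol at B3LYP-D3(BJ)/def2-TZVP; the two values lie 0.8 kcal/mol apart, inside the margin. B3LYP-D3(BJ)/def2-TZVP puts this step's reaction energy too high: on the same geometries ωB97M-V/def2-TZVP gives -69.4 kcal/mol.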